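The forecaster had in hand the structures, the bonds that change, the level, the medium and the question asked; no number of the calculation lay before it. The reaction as drawn runs `CC(=O)O[C:9]1=[CH:2][C:5](C)(C)[S:6][CH:1]=[CH:4]1>>CC(=O)O/[C:9]([CH:2]=[C:5](C)C)=[CH:4]/[CH:1]=[S:6]`.

As drawn, from left to right, this step is a six-electron ring opening of a 2H-thiopyran, in which the bond from sulfur to the saturated ring carbon breaks, to an open-chain thiocarbonyl compound with a cis middle double bond.

The ring as drawn has six members. S6 is bonded to C1 and to C5, and C5 carries two methyl groups. The ring holds double bonds between C9 and C2 and between C1 and C4, and the acetoxy ester group stands on C9. Going across to the open chain, S6-C5 breaks. S6-C1, C5-C2 and C9-C4 each rise to a double bond, while C2-C9 and C4-C1 each drop to a single bond.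

The forecaster reasoned that the two methyl groups on C5 would make the carbon-sulfur bond a tertiary one that was weaker and readier to stretch. It expected this tertiary centre to bring the barrier somewhat below that of a plain thiopyran. The ester group was thought to be roughly neutral for the barrier. The forecaster expected the carbon-sulfur bond to have stretched from its normal single-bond length at the transition state. The forecaster argued that a thiocarbonyl would be a poor pi bond and that the open product should lie well above the ring. It expected this endothermic character to shift the transition state somewhat toward the product side. The forecaster thought that the cyclic, delocalized nature of the pericyclic transition state would keep it from being very product-like. The forecaster concluded that the transition state would be central.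

The calculation can now be set beside these expectations, one item at a time. Unless something else is named, barriers are counted from the reactant at its lowest located minimum and given in electronic energy, in the gas phase, at ωB97M-V/def2-TZVP//B3LYP-D3(BJ)/def2-SVP. For the overall change from ring to open chain, the calculation yields a reaction energy that comes to 17.3 kcal/mol in electronic energy between the reactant and the product, each at its lowest located minimum at ωB97M-V/def2-TZVP//B3LYP-D3(BJ)/def2-SVP in the gas phase. Between these two ends, the path runs in one stage. The climb to the saddle point comes out as a 27.9 kcal/mol barrier in electronic energy above the reactant at its lowest located minimum at ωB97M-V/def2-TZVP//B3LYP-D3(BJ)/def2-SVP in the gas phase. The blind forecast of 29.0 kcal/mol for the barrier in electronic energy above the reactant at its lowest located minimum at ωB97M-V/def2-TZVP//B3LYP-D3(BJ)/def2-SVP in the gas phase turned out 1.1 kcal/mol too high, which counts as a hit.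

Geometry comes next, and with it the one bond that breaks. The optimised structures have S6-C5 measuring 1.87 Å at the reactant end of the path and S6-C5 measuring 2.62 Å at the transition state. The forecast of 2.30 Å for S6-C5 turned out 0.32 Å too short.

By bond order is meant the Wiberg bond order in the IAO basis, by charge the IAO charge, at B3LYP-D3(BJ)/def2-SVP. The sulfur end of the breaking bond shows S6 with a charge of 0.16 e at the reactant end of the path and S6 with a charge of -0.07 e at the transition state. Its carbon end shows C5 with a charge of 0.00 e at the reactant end of the path and C5 with a charge of 0.13 e at the transition state.

There remains the question of how far each changing bond has come at the saddle point. The breaking bond carries an S6-C5 bond order of 0.29. Put as progress, S6-C5 has made 71% of its change in bond order. The three bonds drawn double in the open chain carry an S6-C1 bond order of 1.53, a C5-C2 bond order of 1.44 and a C9-C4 bond order of 1.37. The two bonds drawn double in the ring carry a C2-C9 bond order of 1.34 and a C4-C1 bond order of 1.40. The blind forecast that the transition state would be central does not hold: the transition state is late.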